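I start with what is drawn. The boron partner is `CO[B:9](OC)[CH2:4]/[CH:6]=[CH:3]/Cl`. B9 carries two methoxy groups and the methylene carbon C4. C4 is joined to C6, and C6 is joined by a double bond to C3. C3 bears the chlorine, placed trans across that double bond. The other partner is `[CH2:8]=[O:2]`, a carbonyl carbon C8 with only hydrogens on it, and the oxygen O2.

What has to happen? I write it out: `CO[B:9](OC)[CH2:4]/[CH:6]=[CH:3]/Cl.[CH2:8]=[O:2]>>CO[B:9](OC)[O:2][CH2:8][C@H:3](Cl)[CH:6]=[CH2:4]`. C3-C8 forms. B9-O2 forms. C4-B9 breaks. In the product C4 is a terminal alkene carbon, C3 is a stereocentre that keeps its chlorine, and O2 sits between C8 and B9. The six reacting atoms are O2, C8, C3, C6, C4 and B9. They close a ring of six atoms at the transition state.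

Where is the fork? The bonds are the same on both paths, and the product is the same, `C=C[C@@H](Cl)COB(OC)OC`. The paths differ in the shape of that ring. One goes by the name chair, the other by the name boat. I take the chair as my opening case and the boat afterwards.

Before any number, I note what one would expect from the structures alone. The forecaster reasoned that the chair would keep the allyl part and the aldehyde staggered about the forming bonds. The forecaster pictured the boat with eclipsing along the partly formed ring and with a poorer alignment of the developing dipoles. The forecaster expected that the chair path would have the lower barrier. It reasoned that a carbonyl partner with only hydrogens should dampen the usual penalty of the boat, and that the chlorine should lie away from the worst contacts of the boat. The margin was therefore expected to be reduced.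

Now I need energies, and a convention for them: energies are given in electronic energy at ωB97M-V/def2-TZVP//B3LYP-D3(BJ)/def2-SVP in the gas phase, unless something else is named, and a barrier is counted from the separated molecules. On the ranking of the two shapes, the blind forecast that the chair path would have the lower barrier holds: the barrier in electronic energy above the separated molecules at ωB97M-V/def2-TZVP//B3LYP-D3(BJ)/def2-SVP in the gas phase on the chair path, 2.7 kcal/mol, is lower than that on the boat path, 10.6 kcal/mol. The blind forecast of 4.0 kcal/mol for the gap by which the chair path would lie below the other, both barriers taken in electronic energy above the separated molecules at ωB97M-V/def2-TZVP//B3LYP-D3(BJ)/def2-SVP in the gas phase, came out 3.9 kcal/mol too small.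

I commit to the verdict of the calculation. The barrier in electronic energy above the separated molecules at ωB97M-V/def2-TZVP//B3LYP-D3(BJ)/def2-SVP in the gas phase of the chair path lies 7.9 kcal/mol below that of the boat path. Among these two, the chair path is favoured over the boat path, of the paths computed. What about the energy of the whole reaction? Same reactants and same product, and the reaction energy in electronic energy between the separate, relaxed molecules of the two sides at ωB97M-V/def2-TZVP//B3LYP-D3(BJ)/def2-SVP in the gas phase on the boat path, -49.7 kcal/mol, and that on the chair path, -49.7 kcal/mol, are about the same.

Next question: what sets the two saddle points apart? I need a measure for bonds and charges: charges are IAO charges and bond orders are Wiberg bond orders in the IAO basis, at B3LYP-D3(BJ)/def2-SVP. I check the charges and move on: the two paths are about the same in the charge on C3, the charge on C4, the charge on B9, the charge on O2 and the charge on C8, all at the transition state.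

Now the bonds, one at a time, chair path to begin with. B9-O2 has covered 52% of the way to its product bond order at the chair transition state. Within that ring, at the chair transition state, C3-C8 is less advanced than B9-O2, and at the chair transition state, C4-B9 is less advanced than B9-O2. As a whole, the chair transition state is early.

I turn to the boat. B9-O2 has covered 61% of the way to its product bond order at the boat transition state. Here too at the boat transition state, C3-C8 is less advanced than B9-O2, and at the boat transition state, C4-B9 is less advanced than B9-O2. As a whole, the boat transition state is central.

Then side by side. For the bond from boron to oxygen, the share of its change in bond order that B9-O2 has made at the chair transition state, 52%, is smaller than that at the boat transition state, 61%. For the new carbon-carbon bond, the share of its change in bond order that C3-C8 has made at the chair transition state, 25%, is smaller than that at the boat transition state, 32%. For the bond that leaves boron, the share of its change in bond order that C4-B9 has made at the boat transition state, 30%, is larger than that at the chair transition state, 23%.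

One check remains: how do the two barriers stand at the level of the geometries themselves? There the barrier in electronic energy above the separated molecules at B3LYP-D3(BJ)/def2-SVP in the gas phase on the boat path, 4.7 kcal/mol, is higher than that on the chair path, -2.3 kcal/mol.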